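Two new bonds have to be made in `C[C:2]1=[CH:1][CH:3]=[CH:9]C1.COC(=O)C[CH:4]=[O:5]>>COC(=O)C[C@H:4]1[C@H:9]2C[C@:2](C)([CH:1]=[CH:3]2)[O:5]1`: C9-C4 and C2-O5. The diene `C[C:2]1=[CH:1][CH:3]=[CH:9]C1` is a five-membered ring with a methyl group on C2. The partner `COC(=O)C[CH:4]=[O:5]` holds an aldehyde group, C4 double-bonded to O5, joined through a methylene link to the ester group. In the same step C4-O5 drops to a single bond, C1-C2 drops to a single bond, C9-C3 drops to a single bond and C3-C1 rises to a double bond. In the product `COC(=O)C[C@@H:4]1[O:5][C@@:2]2(C)[CH:1]=[CH:3][C@@H:9]1C2`, O5 is bonded to both C4 and C2, and the ester side chain stays on C4. The computed transition state has the reacting atoms in a ring of six atoms and is exo. The step drawn here, read from left to right, is a hetero-Diels-Alder reaction of a diene with a heterodienophile.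

How high is the barrier of this step? From which starting point is it counted, and what becomes of the number when the structures stay and the level of theory is exchanged?

Energies are given in electronic energy at ωB97M-V/def2-TZVP//B3LYP-D3(BJ)/def2-SVP in the gas phase and a barrier is counted from the separated molecules, unless something else is named. For this saddle point the calculation finds a barrier that comes to 16.5 kcal/mol in electronic energy above the separated molecules at ωB97M-V/def2-TZVP//B3LYP-D3(BJ)/def2-SVP in the gas phase. The two partners also form a complex at the reactant end of the path, and that minimum is a starting point of its own. The same saddle point also carries a barrier that comes to 22.8 kcal/mol in electronic energy above the complex of the two partners at ωB97M-V/def2-TZVP//B3LYP-D3(BJ)/def2-SVP in the gas phase. How far apart do the two zeros lie at the level of the geometries? Counted from the complex of the two partners the barrier in electronic energy at B3LYP-D3(BJ)/def2-SVP in the gas phase is 8.8 kcal/mol higher than counted from the separated molecules. The depth of the complex is no sharp number here: in a double-zeta basis close partners borrow each other's basis functions, and that lowers both the complex and the transition state by a few kcal/mol against the separated molecules.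

The next question leaves the structures alone and exchanges only the method that evaluates their energies. One set of structures, the saddle point and the minima on both sides as optimised at B3LYP-D3(BJ)/def2-SVP, gives a barrier in electronic energy above the separated molecules in the gas phase of 12.8 kcal/mol at B3LYP-D3(BJ)/def2-SVP, 16.6 kcal/mol at B3LYP-D3(BJ)/def2-TZVP, 17.3 kcal/mol at ωB97X-D/6-311+G(d,p) and 16.5 kcal/mol at ωB97M-V/def2-TZVP. What does each exchange amount to against the level of the geometries? In electronic energy in the gas phase, the change from B3LYP-D3(BJ)/def2-SVP to B3LYP-D3(BJ)/def2-TZVP//B3LYP-D3(BJ)/def2-SVP raises the barrier, counted from the separated molecules, by 3.8 kcal/mol. Likewise, in electronic energy in the gas phase, the change from B3LYP-D3(BJ)/def2-SVP to ωB97X-D/6-311+G(d,p)//B3LYP-D3(BJ)/def2-SVP raises the barrier, counted from the separated molecules, by 4.5 kcal/mol.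

Where does the step lead? The path ends with a reaction energy of -9.1 kcal/mol in electronic energy between the minima at the two ends of the path at ωB97M-V/def2-TZVP//B3LYP-D3(BJ)/def2-SVP in the gas phase. The same path shows a reaction energy of -3.5 kcal/mol in electronic energy between the minima at the two ends of the path at B3LYP-D3(BJ)/def2-SVP in the gas phase.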